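Which carbon can the methyl hydrogen of this triene move to, and how high is the barrier on each route?

Let us begin with the molecule as drawn, `CO[C:11](/[CH:4]=[CH:3]\[CH:8]=[CH:2]/[CH3:6])=[CH:9]\F`. C6 is the methyl carbon, and H6 is the hydrogen we will follow. C6 is bonded to C2, and from there the chain runs through C8, C3 and C4 to C11. C11 carries the methoxy group. C11 is also double-bonded to C9, and C9 carries the fluorine. Both carbons that can receive H6 lie at that end of the chain: C4 stands beside the methoxy-bearing C11, and C9 bears the fluorine itself.

Two routes leave this one structure, and they share the bond that breaks, H6-C6. One is the one-seven hydrogen shift to EZ-triene, `CO[C:11](/[CH:4]=[CH:3]\[CH:8]=[CH:2]/[CH3:6])=[CH:9]\F>>CO/[C:11](=[CH:4]/[CH:3]=[CH:8]\[CH:2]=[CH2:6])[CH2:9]F`. Here H6-C9 forms. C6-C2, C8-C3 and C4-C11 rise to double bonds, while C2-C8, C3-C4 and C11-C9 drop to single bonds. The other is the one-five hydrogen shift to ZZ-triene, `COC(=C\F)/[CH:4]=[CH:3]\[CH:8]=[CH:2]/[CH3:6]>>CO/C(=C\F)[CH2:4]/[CH:3]=[CH:8]\[CH:2]=[CH2:6]`. Here H6-C4 forms. C6-C2 and C8-C3 rise to double bonds, while C2-C8 and C3-C4 drop to single bonds. The double bond that bears the fluorine stays where it is drawn, and C4 then carries two hydrogens.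

From the structures alone the forecaster reasoned that the longer shift would pass through a less cramped cyclic arrangement. It thought that the one-five shift would give up conjugation on the way to its skipped product. The forecaster argued that the methoxy group would keep its conjugation along the one-seven path. It reasoned that the fluorine on C9 would make that carbon a comfortable landing site for a hydrogen with partial protonic character. The forecaster expected that the one-seven shift would have the lower barrier, and it guessed a size for the gap between the two.

What follows is electronic energy at ωB97M-V/def2-TZVP on geometries from B3LYP-D3(BJ)/def2-SVP in the gas phase wherever nothing else is named, with each barrier counted from the reactant at its lowest located minimum. The blind forecast that the one-seven hydrogen shift to EZ-triene path would have the lower barrier holds: the barrier in electronic energy above the reactant at its lowest located minimum at ωB97M-V/def2-TZVP//B3LYP-D3(BJ)/def2-SVP in the gas phase on the one-seven hydrogen shift to EZ-triene path, 28.4 kcal/mol, is lower than that on the one-five hydrogen shift to ZZ-triene path, 39.7 kcal/mol. As for the size of the gap, the blind forecast of 10.0 kcal/mol for the gap by which the one-seven hydrogen shift to EZ-triene path would lie below the other, both barriers taken in electronic energy above the reactant at its lowest located minimum at ωB97M-V/def2-TZVP//B3LYP-D3(BJ)/def2-SVP in the gas phase, came out 1.3 kcal/mol too small, which counts as a hit.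

In the calculation, the barrier in electronic energy above the reactant at its lowest located minimum at ωB97M-V/def2-TZVP//B3LYP-D3(BJ)/def2-SVP in the gas phase of the one-five hydrogen shift to ZZ-triene path lies 11.3 kcal/mol above that of the one-seven hydrogen shift to EZ-triene path. The one-seven hydrogen shift to EZ-triene path is favoured over the one-five hydrogen shift to ZZ-triene path, of the paths computed. For comparison, the barrier in electronic energy above the reactant at its lowest located minimum at B3LYP-D3(BJ)/def2-SVP in the gas phase on the one-seven hydrogen shift to EZ-triene path, 23.4 kcal/mol, is lower than that on the one-five hydrogen shift to ZZ-triene path, 39.4 kcal/mol. The two sides of each reaction can be set beside each other as well: the reaction energy in electronic energy between the separate, relaxed molecules of the two sides at ωB97M-V/def2-TZVP//B3LYP-D3(BJ)/def2-SVP in the gas phase on the one-seven hydrogen shift to EZ-triene path, -4.0 kcal/mol, is lower than that on the one-five hydrogen shift to ZZ-triene path, 1.7 kcal/mol.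

Now let us go to the transition states, where H6 stands between the carbon it leaves and the carbon it reaches. Each path has its own pair of distances to read. The saddle point of the one-seven shift shows 1.40 Å for H6-C9 and 1.35 Å for H6-C6 at the transition state of the one-seven hydrogen shift to EZ-triene path. The saddle point of the one-five shift shows 1.45 Å for H6-C4 and 1.43 Å for H6-C6 at the transition state of the one-five hydrogen shift to ZZ-triene path.

To say how far each bond has come, one more convention is needed: bond orders are Wiberg bond orders in the IAO basis, at B3LYP-D3(BJ)/def2-SVP. At the transition state of the one-seven hydrogen shift to EZ-triene path, H6-C6 and H6-C9 are about equally far along. H6-C6 and H6-C4 are about equally far along at the transition state of the one-five hydrogen shift to ZZ-triene path. Placing each saddle point along its own path, the transition state is central in both paths. The two paths are about the same in the mean share of their change in bond order that the two forming and breaking bonds have made and the synchronicity, all at the transition state.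

One distance can be compared directly across the two paths, that of the bond both of them break: H6-C6 at the transition state of the one-seven hydrogen shift to EZ-triene path, 1.35 Å, is shorter than that bond at the transition state of the one-five hydrogen shift to ZZ-triene path, 1.43 Å.

Does the H6-C6 distance at the transition state go along with the barrier here?

In this pair the lower barrier in electronic energy above the reactant at its lowest located minimum at ωB97M-V/def2-TZVP//B3LYP-D3(BJ)/def2-SVP in the gas phase goes with the shorter H6-C6 distance at the transition state.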